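Question: what barrier does this step have at each level of theory applied to it, and how large are the differences from the level at which its geometry was found?

Read as drawn, the step is `CCC(=O)/[C:2](C)=[S+:8]/[O-:3].C[C:5]#[C:4]Br>>CCC(=O)[C@@:2]1(C)[S:8][O:3][C:5](C)=[C:4]1Br`. On the left, C2 bears a methyl group and a propanoyl group, whose ketone carbonyl stands directly next to this reacting carbon. C2 is double-bonded to S8, which carries the formal positive charge and is joined to O3, which carries the formal negative charge. In the other partner, C5 bears a methyl group and C4 a bromine atom, and the two carbons share a triple bond. Two bonds form, C2-C4 and O3-C5. C2-S8 drops to a single bond, and C4-C5 is drawn as a double bond on the right.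

The step drawn here, read from left to right, is a 1,3-dipolar cycloaddition of a sulfine (a thiocarbonyl oxide) to an alkyne. This sulfine has two forms, and this step starts from the one with the larger group on carbon across from the oxygen; its barrier and reaction energy count from that form alone.

The saddle point and the minima on both sides were optimised at B3LYP-D3(BJ)/def2-SVP, and each other level is a single point on those geometries. At the saddle point the reacting atoms form a ring of five atoms, and the shape is s-trans: the non-reacting carbonyl group on C2 has its oxygen on the side of its bond to C2 away from the double bond C2-S8.

Energies are given in electronic energy at B3LYP-D3(BJ)/def2-SVP in the gas phase and a barrier is counted from the separated molecules, unless something else is named. How high does the saddle point lie at the level of the geometry, and what do the two other levels give for the same structures? The optimised structures yield a barrier that comes to 13.4 kcal/mol above the separated molecules, in electronic energy at B3LYP-D3(BJ)/def2-SVP in the gas phase. The next single point brings a barrier that comes to 23.2 kcal/mol above the separated molecules, in electronic energy at ωB97M-V/def2-TZVP//B3LYP-D3(BJ)/def2-SVP in the gas phase. The remaining one brings a barrier that comes to 27.3 kcal/mol above the separated molecules, in electronic energy at ωB97X-D/def2-TZVP//B3LYP-D3(BJ)/def2-SVP in the gas phase.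

Now the two ends of the path: what energy separates the product from the reactants? The calculation arrives at a reaction energy of -65.7 kcal/mol between the separate, relaxed molecules of the two sides, in electronic energy at B3LYP-D3(BJ)/def2-SVP in the gas phase. The next single point has a reaction energy of -56.4 kcal/mol between the separate, relaxed molecules of the two sides, in electronic energy at ωB97M-V/def2-TZVP//B3LYP-D3(BJ)/def2-SVP in the gas phase. The remaining one has a reaction energy of -51.9 kcal/mol between the separate, relaxed molecules of the two sides, in electronic energy at ωB97X-D/def2-TZVP//B3LYP-D3(BJ)/def2-SVP in the gas phase.

What, then, is the difference between each barrier and the one at the level of the geometry? With B3LYP-D3(BJ)/def2-SVP as the reference, ωB97M-V/def2-TZVP//B3LYP-D3(BJ)/def2-SVP gives a barrier, counted from the separated molecules, that is 9.8 kcal/mol higher, in electronic energy in the gas phase. For the remaining level, with B3LYP-D3(BJ)/def2-SVP as the reference, ωB97X-D/def2-TZVP//B3LYP-D3(BJ)/def2-SVP gives a barrier, counted from the separated molecules, that is 13.9 kcal/mol higher, in electronic energy in the gas phase.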